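In `COC(=O)[c:7]1o[cH:1][cH:6][cH:9]1.C/[N:8]=[CH:5]/C1CC1>>COC(=O)[C@@:7]12O[C@@H:1]([CH:6]=[CH:9]1)[N:8](C)[C@H:5]2C1CC1`, C7 carries the ester group and stands next to the ring oxygen, and C1 stands on the other side of that oxygen with a hydrogen as its one substituent. C5 of the imine carries the cyclopropyl group and a hydrogen, and N8 carries a methyl group. The step drawn here, read from left to right, is a hetero-Diels-Alder reaction of a diene with a heterodienophile. The furan ring of `COC(=O)[c:7]1[cH:9][cH:6][cH:1]o1` supplies the four carbons C7, C9, C6 and C1, and the carbon-nitrogen double bond of `C/[N:8]=[CH:5]/C1CC1` supplies C5 and N8. The bond C7-C5 forms, and so does C1-N8, which closes a bicycle with the ring oxygen as its one-atom bridge. C9-C6 rises to a double bond, and C7-C9 drops to a single bond, as do C6-C1 and C5-N8. The ester group stays on C7, which ends up bound to the ring oxygen, C9, C5 and the ester carbon. At the transition state the reacting atoms form a ring of six atoms, in the endo form, with cyclopropyl as the reference group.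

What should the climb cost? The forecaster reasoned that the imine carries only an alkyl group on nitrogen and a cyclopropyl group on carbon, and that the orbital match with the furan should be poor. It thought the ester on C7 would give that pairing no help. The forecaster concluded that the barrier would be set by this poor match. The forecaster reasoned that the furan ring would give up its special stabilisation. It expected a moderately negative reaction energy for that reason, short of what simple dienes would release.

What follows is electronic energy at ωB97M-V/def2-TZVP on geometries from B3LYP-D3(BJ)/def2-SVP in the gas phase, with each barrier counted from the separated molecules, wherever nothing else is named. The calculation arrives at a barrier of 30.9 kcal/mol at ωB97M-V/def2-TZVP//B3LYP-D3(BJ)/def2-SVP in the gas phase, in electronic energy, above the separated molecules. The blind forecast of 31.0 kcal/mol for the barrier in electronic energy above the separated molecules at ωB97M-V/def2-TZVP//B3LYP-D3(BJ)/def2-SVP in the gas phase turned out 0.1 kcal/mol too high, which counts as a hit.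

Other levels can be applied to the same structures. On the geometries optimised at B3LYP-D3(BJ)/def2-SVP, the saddle point's and those of the minima on both sides, the barrier in electronic energy above the separated molecules in the gas phase comes to 27.4 kcal/mol at B3LYP-D3(BJ)/def2-SVP, 27.6 kcal/mol at B3LYP-D3(BJ)/6-31G(d), 27.9 kcal/mol at M06-2X/6-31G(d), 31.6 kcal/mol at ωB97X-D/6-311+G(d,p) and 30.9 kcal/mol at ωB97M-V/def2-TZVP. Each of these can be set against the geometry's own level. Taking them one at a time, in electronic energy in the gas phase, the change from B3LYP-D3(BJ)/def2-SVP to B3LYP-D3(BJ)/6-31G(d)//B3LYP-D3(BJ)/def2-SVP moves the barrier, counted from the separated molecules, by 0.2 kcal/mol: the two values count as about the same. Next, in electronic energy in the gas phase, the change from B3LYP-D3(BJ)/def2-SVP to M06-2X/6-31G(d)//B3LYP-D3(BJ)/def2-SVP moves the barrier, counted from the separated molecules, by 0.5 kcal/mol: the two values count as about the same. Finally, in electronic energy in the gas phase, the change from B3LYP-D3(BJ)/def2-SVP to ωB97X-D/6-311+G(d,p)//B3LYP-D3(BJ)/def2-SVP raises the barrier, counted from the separated molecules, by 4.2 kcal/mol.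

Where does the step lead? The two sides show a reaction energy of 0.2 kcal/mol at ωB97M-V/def2-TZVP//B3LYP-D3(BJ)/def2-SVP in the gas phase, in electronic energy, between the separate, relaxed molecules of the two sides. As to that end of the step, the blind forecast of -9.0 kcal/mol for the reaction energy in electronic energy between the separate, relaxed molecules of the two sides at ωB97M-V/def2-TZVP//B3LYP-D3(BJ)/def2-SVP in the gas phase turned out 9.2 kcal/mol too low. The path shows a reaction energy of 6.7 kcal/mol at ωB97M-V/def2-TZVP//B3LYP-D3(BJ)/def2-SVP in the gas phase, in electronic energy, between the minima at the two ends of the path. The geometry's own level returns a reaction energy of 14.8 kcal/mol at B3LYP-D3(BJ)/def2-SVP in the gas phase, in electronic energy, between the minima at the two ends of the path.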